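In the step `CC(C)(C)[C:1]1=[C:8](F)[C:6](=[O:2])[C:10](=[O:7])[O:4]1>>CC(C)(C)[C:1]([C:8](F)=[C:6]=[O:2])=[O:4].[C-:10]#[O+:7]`, which bonds are gone on the product side, which are new, and what sits at the atoms that react?

A tert-butyl group sits on C1 and a fluorine on C8, and the two carbons whose shared bond breaks, C6 and C10, are neighbouring carbonyl carbons, C6 bearing O2 and C10 bearing O7. The reactant is `CC(C)(C)[C:1]1=[C:8](F)[C:6](=[O:2])[C:10](=[O:7])[O:4]1`, a five-membered ring of C1, C8, C6, C10 and O4 with a carbon-carbon double bond between C1 and C8. On the product side stand the open chain `CC(C)(C)C(=O)C(F)=C=O` and carbon monoxide, `[C-]#[O+]`. The step drawn here, read from left to right, is a loss of carbon monoxide from a furan-2,3-dione to an alpha-oxoketene.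

Two bonds break: O4-C10, which opens the ring at its oxygen, and C10-C6, which releases C10 with O7 as carbon monoxide. No bond joins two atoms that were apart in the reactant; what is new on the product side lies in bonds between atoms already joined. O4-C1 rises to a double bond, so that O4, the ring oxygen of the reactant, is the ketone oxygen on C1 in the open chain. C6-C8 rises to a double bond and C8-C1 drops to a single bond, which makes C6 the central carbon of a ketene unit, doubly bonded on both sides. C10-O7 rises to the triple bond of carbon monoxide, drawn with a formal minus charge on C10 and a formal plus charge on O7.

A single level serves throughout, B3LYP-D3(BJ)/def2-SVP in the gas phase, for geometries and harmonic frequencies too; in this class one molecule becomes two; both reaction energies are differences between the separate, relaxed molecules of the two sides, product side less reactant side; free energies are for ideal gases at 298.15 K, each species at 1 atm. This step's reaction energy: 28.6 kcal/mol in electronic energy, 13.1 kcal/mol in free energy; the correction is -15.5 kcal/mol. One molecule ends as two, so vibration has turned into free motion: the entropy term alone comes to -12.8 kcal/mol; beside the entropy term stands -2.7 kcal/mol of zero-point energy and thermal enthalpy. Across all classes, over 8,144 computed steps in which one molecule becomes two (none larger than 24 non-hydrogen atoms), the corrections have their median at -15.1 kcal/mol; -17.1 kcal/mol to -13.3 kcal/mol holds four in five; where no class is known, take 15.1 kcal/mol off the electronic reaction energy and keep a margin of 2.0 kcal/mol. That margin comes from the steps counted, most of which lose a small molecule, and does not hold for every class: many steps that split a molecule take off about 18 kcal/mol. Set apart as this class, 350 counted steps show a median correction of -15.7 kcal/mol, with -16.2 kcal/mol to -14.9 kcal/mol for four in five; this step's own correction lies inside that range. To estimate the reaction energy in free energy of a further step of this class, take 15.7 kcal/mol off its electronic reaction energy and allow 0.8 kcal/mol, that range's farthest reach from its median; the two margins come from how far the corrections scatter; the error of the level itself is in neither. On this step the coarser rule gives 13.5 kcal/mol against 13.1 kcal/mol computed: 0.4 kcal/mol apart, inside the coarser rule's margin of 2.0 kcal/mol. The class's rule yields 28.6 kcal/mol less 15.7 kcal/mol, that is 12.9 kcal/mol, and leaves 0.2 kcal/mol to the computed 13.1 kcal/mol: inside the class's margin of 0.8 kcal/mol; on this step the class's rule is the closer of the two.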